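`CC[C:3]#[N+:7][O-:4].COB(OC)[C:9]#[CH:1]>>CC[c:3]1[n:7][o:4][c:9](B(OC)OC)[cH:1]1`

`CC[C:3]#[N+:7][O-:4].COC[C:9]#[CH:1]>>CC[c:3]1[n:7][o:4][c:9](COC)[cH:1]1`

Taken from left to right as drawn, each of the two reactions is a 1,3-dipolar cycloaddition of a nitrile oxide to an alkyne.

Both reactions share one left-hand partner, the nitrile oxide `CC[C:3]#[N+:7][O-:4]`, with an ethyl group on C3, a triple bond between C3 and N7, a formal positive charge on N7 and a formal negative charge on O4. The other partner in each case is a terminal alkyne, with a hydrogen on C1 and a triple bond between C1 and C9. Each right-hand side holds a single molecule with a five-membered ring of C3, N7, O4, C9 and C1. Two bonds form, C3-C1 and O4-C9. The formal charges on N7 and O4 are gone, and so are the triple bonds between C3 and N7 and between C1 and C9; both atom pairs remain joined, as ring bonds. The one changed group stands on C9. In the dimethoxyboryl member the alkyne is `COB(OC)[C:9]#[CH:1]` and the product `CC[c:3]1[n:7][o:4][c:9](B(OC)OC)[cH:1]1`: a boron atom carrying two methoxy groups is bonded directly to C9. In the methoxymethyl member the alkyne is `COC[C:9]#[CH:1]` and the product `CC[c:3]1[n:7][o:4][c:9](COC)[cH:1]1`: a methylene carbon carrying one methoxy group is bonded directly to C9. On both sides of each reaction the group sits on an atom whose bonds change, and on the right-hand side that atom is the ring carbon bonded to O4.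

Two reaction energies within 1.0 kcal/mol of each other are too close to call; otherwise the more negative one is named as the lower; both reaction energies are defined alike: the difference between the separate, relaxed molecules of the two sides, with the left-hand side subtracted; the level B3LYP-D3(BJ)/def2-SVP and electronic energy are common to the four reaction energies; reactants and products keep their gas-phase structures, and the solvent model is applied to these in a single-point calculation.

For the reaction energy in the gas phase the calculation returns -78.4 kcal/mol for the dimethoxyboryl member and -82.8 kcal/mol for the methoxymethyl member; the two differ by 4.4 kcal/mol, with the methoxymethyl member the lower.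

The dimethoxyboryl member's reaction energy in a conductor-like polarizable continuum model of toluene amounts to -76.3 kcal/mol, the methoxymethyl member's to -81.3 kcal/mol, so that the methoxymethyl member lies 5.0 kcal/mol lower.

Subtracting the dimethoxyboryl member's reaction energy from the methoxymethyl member's gives the energy of a formal exchange: the methoxymethyl member's reaction forwards, the dimethoxyboryl member's backwards.

Putting the conductor-like model of toluene in place of the gas phase shifts the dimethoxyboryl member's reaction energy by +2.1 kcal/mol and the methoxymethyl member's by +1.5 kcal/mol; the difference between the two changes by 0.6 kcal/mol, from -4.4 kcal/mol to -5.0 kcal/mol.

From 172 reactions of this class 245 pairs were formed and counted: signs aside, the median is 1.2 kcal/mol for a reaction energy's shift and 0.2 kcal/mol for a difference's change, and 0.4 kcal/mol bounds the change in eight pairs out of ten; a lower member is named in the gas phase in 156 pairs; in the conductor-like model of toluene that member stays lower in 147, gives way in none, and the call is too close in 9; the pairs counted for the class include this pair.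

In the case of one more pair from this class, take the difference in the conductor-like model of toluene to be its value in the gas phase: within 0.4 kcal/mol of that value eight times out of ten; the lower member stays the lower in 147 of 156 pairs that can be ranked; one reaction energy alone shifts by 1.2 kcal/mol in the median, at least double the 0.2 kcal/mol of a difference; whether the continuum model is right in itself, these counts do not say.

Held against that rule, this pair's difference changes by 0.6 kcal/mol, outside the rule's 0.4 kcal/mol; the ranking is the same both times: the methoxymethyl member lies lower in the gas phase and in the conductor-like model of toluene.

How often such an estimate holds was counted on some computed cases of the class; for further cases it may hold less often.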